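Ring first: at the saddle point of `Fc1ccc([C@@H:7]([CH:3]=[CH2:6])[O:4][C:2](C(F)(F)F)=[NH:1])cc1>>Fc1ccc(/[CH:7]=[CH:3]\[CH2:6][NH:1][C:2](C(F)(F)F)=[O:4])cc1` the reacting atoms N1, C2, O4, C7, C3 and C6 form a ring of six atoms, a chair.

Reading the left side: C7 carries the fluorophenyl ring, the vinyl unit C3=C6 and O4. O4 goes on to C2, which holds the trifluoromethyl group and the double bond to N1. Reading the right side: N1-C6 forms and O4-C7 breaks. C2-O4 rises to a double bond and C7-C3 rises to a double bond. N1-C2 drops to a single bond and C3-C6 drops to a single bond. As drawn, from left to right, this step is a [3,3]-sigmatropic rearrangement of an allylic imidate to an amide (the Overman type).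

Note to self on the geometries: the saddle point and the minima on both sides were optimised at B3LYP-D3(BJ)/def2-SVP, and every other level here is a single point on those geometries. The level is B3LYP-D3(BJ)/def2-SVP in the gas phase and the energies are given in electronic energy, unless something else is named; a barrier is counted from the reactant at its lowest located minimum. How high is the barrier at the geometry's own level, what does each single point give, and how far apart do they sit?

The starting value is a 28.9 kcal/mol barrier in electronic energy above the reactant at its lowest located minimum at B3LYP-D3(BJ)/def2-SVP in the gas phase. I take the other levels in the order their names suggest, one name after another. The first single point gives a 31.7 kcal/mol barrier in electronic energy above the reactant at its lowest located minimum at B3LYP/6-31G(d)//B3LYP-D3(BJ)/def2-SVP in the gas phase. The second basis set gives a 28.2 kcal/mol barrier in electronic energy above the reactant at its lowest located minimum at B3LYP-D3(BJ)/def2-TZVP//B3LYP-D3(BJ)/def2-SVP in the gas phase. The third single point gives a 35.6 kcal/mol barrier in electronic energy above the reactant at its lowest located minimum at ωB97M-V/def2-TZVP//B3LYP-D3(BJ)/def2-SVP in the gas phase.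

Now the two ends of the step, the amide against the imidate. The geometry's own level has a reaction energy in electronic energy between the separate, relaxed molecules of the two sides at B3LYP-D3(BJ)/def2-SVP in the gas phase that comes to -21.5 kcal/mol. In the same order of levels, the first single point has a reaction energy in electronic energy between the separate, relaxed molecules of the two sides at B3LYP/6-31G(d)//B3LYP-D3(BJ)/def2-SVP in the gas phase that comes to -20.7 kcal/mol. The second has a reaction energy in electronic energy between the separate, relaxed molecules of the two sides at B3LYP-D3(BJ)/def2-TZVP//B3LYP-D3(BJ)/def2-SVP in the gas phase that comes to -19.8 kcal/mol. The third has a reaction energy in electronic energy between the separate, relaxed molecules of the two sides at ωB97M-V/def2-TZVP//B3LYP-D3(BJ)/def2-SVP in the gas phase that comes to -17.1 kcal/mol.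

Back to the barrier, each level now set beside the geometry's own, same order again. Set against B3LYP-D3(BJ)/def2-SVP, B3LYP/6-31G(d)//B3LYP-D3(BJ)/def2-SVP raises the barrier, counted from the reactant at its lowest located minimum, by 2.8 kcal/mol, both in electronic energy in the gas phase. Next in line: set against B3LYP-D3(BJ)/def2-SVP, B3LYP-D3(BJ)/def2-TZVP//B3LYP-D3(BJ)/def2-SVP moves the barrier, counted from the reactant at its lowest located minimum, by 0.7 kcal/mol, which counts as about the same, both in electronic energy in the gas phase. And for the third single point, set against B3LYP-D3(BJ)/def2-SVP, ωB97M-V/def2-TZVP//B3LYP-D3(BJ)/def2-SVP raises the barrier, counted from the reactant at its lowest located minimum, by 6.7 kcal/mol, both in electronic energy in the gas phase.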